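`C[C@@H:2]1[N:7]=[N:1][CH2:6][CH:9]=[C:3]1C(F)(F)F`

The bonds to track, by their atom labels, are C2-N7, C6-N1, C2-C3, C9-C6, N1-N7 and C3-C9, in this reaction: `C[C@@H:2]1[N:7]=[N:1][CH2:6][CH:9]=[C:3]1C(F)(F)F>>C/[CH:2]=[C:3](\C(F)(F)F)[CH:9]=[CH2:6].[N:7]#[N:1]`. As drawn, from left to right, this step is a retro-Diels-Alder loss of dinitrogen from a 3,6-dihydropyridazine to a diene.

The reactant is a six-membered ring of C2, N7, N1, C6, C9 and C3, with two double bonds as drawn: N1-N7 and C3-C9. The two nitrogens stand next to each other in the ring, and each has one carbon neighbour: N7 is joined to C2, and N1 is joined to C6. C6 is a methylene carbon with two hydrogens and no other group. C9 carries one hydrogen. C3 carries the trifluoromethyl group and has no hydrogen. C2 carries a methyl group and one hydrogen, and with N7 and C3 as its other neighbours it is the one stereocentre in the molecule as drawn.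

Two bonds break: C2-N7 and C6-N1. These are the only ring bonds between carbon and nitrogen, so the two nitrogens come out of the ring as one unit, and an open chain of four carbons remains: C2, C3, C9 and C6. Within that chain, C2-C3 rises to a double bond, C9-C6 rises to a double bond, and C3-C9 drops to a single bond. N1-N7 rises to a triple bond, which makes dinitrogen the other product.

In the diene, C6 is the methylene end of the chain. The double bond C2-C3 is drawn with a defined geometry, with the methyl group on C2 and the trifluoromethyl group on C3 on the same side, and C2 is no stereocentre any more.

B3LYP-D3(BJ)/def2-SVP for energies, geometries and harmonic frequencies alike, an ideal gas at 298.15 K and 1 atm; in this class one molecule passes through the saddle point, and barriers count from the reactant at its lowest located minimum. From electronic to Gibbs free energy a barrier adds three changes: zero-point energy, thermal enthalpy, and entropy times minus the temperature. A correction of -1.8 kcal/mol leads from 8.7 kcal/mol in electronic energy to 6.9 kcal/mol in free energy. Over 337 counted reactions of the class: a median of -1.9 kcal/mol, -2.3 kcal/mol to -1.3 kcal/mol for four in five; here it lies inside that range. What to try on a further reaction of the class: take off 1.9 kcal/mol, allow a margin of 0.6 kcal/mol; at least four cases in five stayed inside that. 8.7 kcal/mol less 1.9 kcal/mol leaves 6.8 kcal/mol; computed: 6.9 kcal/mol; the gap, 0.1 kcal/mol, lies inside the margin.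

How often such an estimate holds was counted on some computed cases of the class; for further cases it may hold less often.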